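`COC(=O)c1cccc[c:4]1[O:5][C:3](SC)=[S:8]`

The reacting ring carbon C4 belongs to a benzene ring, and the ring carbon next to it bears a methyl ester group. On one side of the reaction, O5 sits on C4 and links the ring to C3, and C3 carries a methylsulfanyl group and a double bond to S8. The reaction as drawn is `COC(=O)c1cccc[c:4]1[O:5][C:3](SC)=[S:8]>>COC(=O)c1cccc[c:4]1[S:8][C:3](SC)=[O:5]`. As drawn, from left to right, this step is a 1,3 shift of an aryl group from oxygen to sulfur in O-aryl thiono compounds.

On the left, C3 is bonded to three heteroatoms: O5 by a single bond, S8 by a double bond, and the sulfur of the methylsulfanyl group by a single bond. This molecule is an aryl dithiocarbonate with a thiocarbonyl group at its centre, and O5 is the one atom between that group and the ring. On the right, C3 is a carbonyl carbon: O5 is its doubly bonded partner and has no link to the ring, while S8 stands between C3 and C4. The product is also a dithiocarbonate, with two sulfur atoms on the carbonyl carbon, one bearing the methyl group and the other the aryl ring. The new bond is C4-S8, and C4-O5 is lost. O5-C3 rises to a double bond, and C3-S8 drops to a single bond. S8 has C3 as its one neighbour on the left, and C3 and C4 as its two neighbours on the right. O5 has C4 and C3 as its neighbours on the left, and C3 alone on the right.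

The energies are electronic, in the gas phase; reaction energies are differences between the reactant and the product, each at its lowest located minimum; one set of geometries, optimised at B3LYP-D3(BJ)/def2-SVP, serves both levels. For this step the calculation gives a reaction energy of -10.7 kcal/mol at B3LYP-D3(BJ)/def2-SVP and of -12.3 kcal/mol at ωB97M-V/def2-TZVP; the shift is -1.6 kcal/mol. Among the 253 steps counted for this class, the same change of level shifts the reaction energy by -1.4 kcal/mol in the median, by -1.9 kcal/mol to -1.0 kcal/mol in eight of ten; this step is among those counted and lies inside that span. Given a further step of the class, the class's rule gives that step's reaction energy at ωB97M-V/def2-TZVP as the one at B3LYP-D3(BJ)/def2-SVP less 1.4 kcal/mol; 0.5 kcal/mol is the margin, as far as that span reaches from the median; it is the shift's spread that the margin measures: how near either level comes to the true value is another matter. This step by the rule: -10.7 kcal/mol less 1.4 kcal/mol comes to -12.1 kcal/mol, against -12.3 kcal/mol at ωB97M-V/def2-TZVP; the difference, 0.2 kcal/mol, is inside the margin; the rule aside, 1.6 kcal/mol separates the value at B3LYP-D3(BJ)/def2-SVP from the value at ωB97M-V/def2-TZVP.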